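Student: What does the transition state look like when the nitroso group moves from nitrogen to oxygen here, and how high is the climb?

Tutor: Let me begin where someone with only the drawings would begin. The forecaster thought at once of a nitroso group handed over from a nitrogen to an oxygen inside one small cycle of reacting atoms. Before going further, let us fix the names: partner A is `C[OH:4]`, which bears H4 and O4, and partner B is `C[N:7](O)[N:9]=[O:1]`, which bears O1, N7 and N9. Written out with labels, the step is `C[OH:4].C[N:7](O)[N:9]=[O:1]>>C[NH:7]O.C[O:4][N:9]=[O:1]`. Read off the drawing, N9-O4 forms and N7-H4 forms, while O4-H4 breaks and N7-N9 breaks. The atoms O4, H4, N7 and N9 make up a ring of four, and O1 stays outside it, attached to N9.

Now the reasoning toward the guesses. The forecaster reasoned that a proton bridging two heavy atoms at a sharp angle would cost energy. It expected several features to soften that cost. The forecaster judged the link between the two nitrogens to be weak already, since the nitroso group should pull electron density from N7 and the hydroxyl group on N7 should add lone-pair repulsion, but the first reason is mistaken: that pull gives the link partial double-bond character, which strengthens it. The forecaster argued that N7 would become a stronger proton acceptor as the nitroso group departs. It reasoned that the nitroso nitrogen should be electrophilic and that the alcohol oxygen should be a fair nucleophile. From all this the forecaster expected a barrier above that of a plain proton transfer but below that of an uncatalysed exchange between saturated atoms. For the geometry, the forecaster reasoned that the exchange at N9 involves atoms of like kind and that the reaction should be roughly thermoneutral. It therefore expected a balanced saddle point, with the old bond at N9 stretched and the new one partly made.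

Turn now to the computed structure, starting with the bond that must give way. The reacting complex has N7-N9 at 1.30 Å at the reactant end of the path, and the saddle point has N7-N9 at 1.95 Å at the transition state. On that length, the forecast of 1.90 Å for N7-N9 is 0.05 Å shorter than the calculated value and counts as a hit. The bond that takes its place at N9 comes next. The optimised saddle point shows N9-O4 at 2.05 Å, on its way to N9-O4 at 1.42 Å at the product end of the path. The blind forecast of 1.80 Å for N9-O4 at the transition state is 0.25 Å shorter than the calculated value. The proton sits between its two hosts, with O4-H4 at 1.35 Å and N7-H4 at 1.15 Å.

Lengths alone do not tell how far each bond has come, and for that we need bond orders. A word on definitions: the bond orders are of Wiberg's kind, in the IAO basis and the charges are IAO charges, at B3LYP-D3(BJ)/def2-SVP. Going round the ring, N7-N9 has covered 64% of the way to its product bond order at the transition state, and N9-O4 has covered 36% of the way to its product bond order. For the proton, O4-H4 has covered 65% of the way to its product bond order, and N7-H4 has covered 64% of the way to its product bond order. Over the whole ring, the four forming and breaking bonds have made 57% of their change in bond order on average. As to where the saddle point lies along the path, the blind forecast that the transition state would be central holds: this is a central transition state.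

What moves as the system crosses the top? The structure has a single imaginary frequency of 687i cm-1; within that mode, O4-H4 makes up 69% of the stretching of the four forming and breaking bonds in the imaginary mode, and N7-H4 makes up 30% of the stretching of the four forming and breaking bonds in the imaginary mode.

That leaves your second question, the height. The convention comes before the value: energies are given in electronic energy at ωB97M-V/def2-TZVP//B3LYP-D3(BJ)/def2-SVP in the gas phase, unless something else is named, and a barrier is counted from the complex of the two partners. The two ends of the path are separated by a reaction energy in electronic energy between the minima at the two ends of the path at ωB97M-V/def2-TZVP//B3LYP-D3(BJ)/def2-SVP in the gas phase that comes to 16.5 kcal/mol. At this level and between these minima, the step is more uphill than the roughly thermoneutral reaction the forecaster expected. For the climb itself the calculation gives a barrier of 49.7 kcal/mol in electronic energy above the complex of the two partners at ωB97M-V/def2-TZVP//B3LYP-D3(BJ)/def2-SVP in the gas phase. Set against this, the blind forecast of 28.0 kcal/mol for the barrier in electronic energy above the complex of the two partners at ωB97M-V/def2-TZVP//B3LYP-D3(BJ)/def2-SVP in the gas phase lies 21.7 kcal/mol under the calculated value.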